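Start with the drawing `CCNC(=O)c1[nH]c2c(=O)n(C)[cH:7][c:2](-[c:1]3[cH:5]c(C(=O)O)cc[c:8]3Oc3c(C)cccc3C)[c:3]2[cH:6]1`, case A. From the ethyl group at its left end, walk through the amide nitrogen and carbonyl into a pyrrole ring, cross the shared edge into a fused pyridone ring that holds a methyl on its nitrogen, and stop at C2, bonded by C2-C1 to a benzene ring with a carboxylic acid. Of the four atoms beside the axis of case A, C7 bears a hydrogen, C3 belongs to a fused ring, C5 bears a hydrogen and C8 bears an ether oxygen. The oxygen on C8 leads on to a further benzene ring with a methyl on each side of it.

Now take `O=C(O)C[O:15][c:12]1nc2cncc[c:11]2[n:13]1-[c:9]1[c:10]2ccccc2c(C2CC2)c[cH:14]1`, case B. Begin at its carboxylic acid, pass the methylene to O15, and reach C12 of an imidazole ring fused to a pyridine ring; the ring nitrogen N13 then carries the bond N13-C9 out to a naphthalene, which holds a cyclopropyl group on the far side of its ring. Of the four atoms beside the axis of case B, C10 belongs to a fused ring, C14 bears a hydrogen, C12 bears an ether oxygen and C11 belongs to a fused ring.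

Last comes `Cc1cc(N)nc(C[O:19][c:18]2ccc[cH:17][c:21]2-[c:24]2[c:20](OCC3CCNCC3)ccc[cH:23]2)c1`, case C. Begin at the pyridine ring with its methyl and amino groups, follow the methylene to O19 and enter a benzene ring at C18, then step to C21, bonded by C21-C24 to a further benzene ring. Around C21-C24 of case C, C17 bears a hydrogen, C18 bears an ether oxygen, C23 bears a hydrogen and C20 bears an ether oxygen. The oxygen on C20 leads through a methylene to a piperidine ring.

Each shows a turn around the bond linking two aromatic rings, through the flat form. How do the barriers rank? The origin of both energies and geometries is the neural network potential OrbMol v2. Follow the turn through each drawing in order, beginning with the pyridone ring and its benzene partner. In the flat form of case A C3 lines up with C5, and C7 with C8. The angle between the two ring planes of case A moves from about 45° through 0° at the transition state to about 50°. At the saddle point, where C3 of case A meets C5, H6···H5 is down to 1.71 Å.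

The imidazole ring and the naphthalene come next. In the flat form of case B C12 lines up with C14, and C11 with C10. At the saddle point the twist about N13-C9 of case B comes to 21°; it is about 70° in the first minimum and about 75° in the second minimum. Where C12 of case B passes C14, O15···H14 closes to 2.09 Å in the transition state.

The pair of benzene rings comes last. At the transition state C18 of case C faces C23 and C17 faces C20. The twist about C21-C24 of case C reads 1° at the saddle point, against about 65° in the first minimum and about 65° in the second minimum. Where C18 of case C passes C23, O19···H23 closes to 1.93 Å at the saddle.

Energies are gas-phase electronic energy, measured from the first minimum. The first drawing takes a climb of 6.4 kcal/mol to the saddle point for case A, and the last drawing takes a saddle point 11.9 kcal/mol above the start for case C. The middle drawing passes through a saddle point 28.6 kcal/mol above the start for case B. A single starting conformer stands behind each barrier. Now read the far end of each path. End minus start of case A is 0.1 kcal/mol, too little to call one the lower. From the lowest barrier to the highest the order is case A, case C, case B. The end minus the start of case B comes to 0.1 kcal/mol, and the two count as level. Each molecule has one located transition state here, and others may exist. The second minimum of case C sits 1.3 kcal/mol above the first. The potential imitates ωB97M-V in def2-TZVPD. Look back once at the drawings: the ethyl amide, the cyclopropyl group and the piperidine ring all sit well away from the bond that turns. The molecules differ in more than the groups next to the axis.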